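Student: Which bonds change in this step, what sits at the reacting atoms, and how high is the barrier?

Tutor: Start with the groups on and next to the reacting atoms in the drawing: `COC(=O)[C:5]1=[CH:1][C@@H:9]2[C@](C)(C(F)(F)F)C[C@H:3]1[O:4][C:6]2=O>>COC(=O)[C:5]1=[CH:3]C[C@@](C)(C(F)(F)F)[CH:9]=[CH:1]1.O=[C:6]=[O:4]`. The step drawn here, read from left to right, is a retro-Diels-Alder loss of carbon dioxide from the bicyclic adduct of a 2-pyrone and an alkene. In the adduct, C5 carries the ester group and is doubly bonded to C1, a ring carbon with one hydrogen. C3 is the neighbour of C5 on its other ring side; it carries one hydrogen and is singly bonded to O4. C9 is the other neighbour of C1; it carries one hydrogen and is bonded to C6, and its next ring neighbour is the unlabelled carbon that bears a methyl group and a trifluoromethyl group. A methylene group links that carbon to C3. Six carbons make up the ring of the adduct, and O4 and C6 span it as a two-atom bridge between C3 and C9. C6 also carries a doubly bonded oxygen. Across the arrow, two bonds break, C9-C6 and C3-O4. O4-C6 rises to a double bond, and C6 with its two oxygens leaves as `O=C=O`. In the ring, C9-C1 rises to a double bond, C5-C3 rises to a double bond, and C1-C5 drops to a single bond. The ring that remains is `COC(=O)C1=CC[C@@](C)(C(F)(F)F)C=C1`, a cyclohexadiene.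

One level serves throughout, B3LYP-D3(BJ)/def2-SVP, and the energies are electronic; each barrier stands above the reactant at its lowest located minimum; a solvent model enters by single points alone, on the geometries optimised in the gas phase. This step's barrier stands at 31.5 kcal/mol in the gas phase and at 30.9 kcal/mol in a conductor-like polarizable continuum model of toluene; the shift with the change of medium is -0.6 kcal/mol. Among the steps counted for the class, 400 in all, a median shift of -0.9 kcal/mol is found, and a span of -1.2 kcal/mol to -0.3 kcal/mol for eight of ten; this step is one of the counted; it lies within that span. For a further step that belongs to this class, take 0.9 kcal/mol off its barrier in the gas phase to estimate the one in the conductor-like model of toluene, the margin being 0.6 kcal/mol, the span's greatest distance from the median; no error of a continuum model is in that margin, only the spread of the shift; more than half of the median shift is margin here (0.6 kcal/mol of 0.9 kcal/mol): the direction carries to a further step, the size much less so. Taking this step as the case, 31.5 kcal/mol less 0.9 kcal/mol is 30.6 kcal/mol, and the calculation in the conductor-like model of toluene has 30.9 kcal/mol, a distance of 0.3 kcal/mol, inside the margin; had nothing been taken off, 0.6 kcal/mol would lie between the two.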